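`C/[N+:4]([CH2-:5])=[CH:1]\[C:6](C)=O.C[C:8]#[C:9]Br`

Picture yourself with only the drawings in front of you, the forecaster's own starting point. Its first thought was about the charged molecule. The forecaster reasoned that the acetyl group on C1 spreads out the negative charge of that molecule. It reasoned that this would dull the reactivity of the whole unit and should push the barrier upward. It also thought that the s-cis arrangement would keep the charged unit flat and conjugated, so that the path should remain open.

What did it make of the alkyne? The forecaster judged that the bromine on C9 would pull on the triple bond and that the methyl group on C8 would push back weakly. To the forecaster the alkyne would therefore give no strong help in either direction. From these two thoughts it guessed a barrier of middling height.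

Now the geometry. The forecaster pictured C5, the bare methylene end, as the keener end of the charged molecule, and it expected the contact from C5 to C8 to be the tighter one. It reasoned that C1 would be the poorer end, with its density drawn toward the carbonyl group, and that the bromine on C9 would keep C1 at a distance. Both contacts should still be long, and the alkyne should be bent only partway, so the forecaster expected an early transition state.

That is all the drawings offer. Before you go on, fix the names: partner A is `[CH2-:5]/[N+:4](C)=[CH:1]/[C:6](C)=O`, which bears C1, N4, C5 and C6, and partner B is `C[C:8]#[C:9]Br`, which bears C8 and C9. Read the change off the drawings yourself. C1-C9 forms and C5-C8 forms, so a ring of five atoms closes, with the nitrogen in it.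

Where do the two contacts stand at the saddle point? Take the bromine side to begin with. The optimised structure shows a C1-C9 distance of 2.56 Å at the transition state. The forecast of 2.55 Å for C1-C9 was 0.01 Å too short, which counts as a hit. On the methylene side you find a C5-C8 distance of 2.40 Å. For this second contact, the forecast of 2.25 Å for C5-C8 was 0.15 Å too short, which counts as a hit. The motion across the saddle point has a single imaginary frequency of 288i cm-1.

How far have the bonds come? You need a convention for that question: bond orders are Wiberg bond orders in the IAO basis and charges are IAO charges, at B3LYP-D3(BJ)/def2-SVP. With it in hand, C1-C9 has covered 18% of the way to its product bond order at the transition state, and C5-C8 has covered 22% of the way to its product bond order. The triple bond of partner B answers with a bond order of 2.54 for C9-C8. As for the place of the saddle point on the path, the blind forecast that the transition state would be early holds: this is an early transition state.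

Which way does charge flow? In the calculation, partner A has given up 0.13 e of charge at the transition state. The orbitals give you both directions to look at: the gap from the HOMO of partner A to the LUMO of partner B at B3LYP-D3(BJ)/def2-SVP, 5.5 eV, and the gap from the HOMO of partner B to the LUMO of partner A at B3LYP-D3(BJ)/def2-SVP, 5.4 eV, are about the same.

Now you are ready for energies, and again a convention comes before them: barriers are counted from the complex of the two partners; unless something else is named they are given in electronic energy, in the gas phase, at ωB97M-V/def2-TZVP//B3LYP-D3(BJ)/def2-SVP. What does it cost to bring each molecule into shape? Here the electronic distortion energy of partner A at B3LYP-D3(BJ)/def2-SVP in the gas phase, 5.4 kcal/mol, is smaller than that of partner B, 11.3 kcal/mol. Against that cost stands an electronic interaction energy of -13.9 kcal/mol between the two distorted partners at the transition state at B3LYP-D3(BJ)/def2-SVP in the gas phase.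

What lies at the end of the path? The ring closure comes with a reaction energy of -75.4 kcal/mol in electronic energy between the minima at the two ends of the path at ωB97M-V/def2-TZVP//B3LYP-D3(BJ)/def2-SVP in the gas phase.

And how high is the climb itself? You should look at several functionals side by side, since no single one is the truth. With a hybrid functional the calculation yields a barrier of 8.1 kcal/mol in electronic energy above the complex of the two partners at PBE0-D3(BJ)/def2-TZVP//B3LYP-D3(BJ)/def2-SVP in the gas phase. A range-separated functional returns a barrier of 11.6 kcal/mol in electronic energy above the complex of the two partners at ωB97X-D/def2-TZVP//B3LYP-D3(BJ)/def2-SVP in the gas phase. The reference treatment of this lecture arrives at a barrier of 9.8 kcal/mol in electronic energy above the complex of the two partners at ωB97M-V/def2-TZVP//B3LYP-D3(BJ)/def2-SVP in the gas phase. Set beside that number, the blind forecast of 14.0 kcal/mol for the barrier in electronic energy above the complex of the two partners at ωB97M-V/def2-TZVP//B3LYP-D3(BJ)/def2-SVP in the gas phase was 4.2 kcal/mol too high.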